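Take the left-hand molecule, `COC(=O)C[C:3]#[N+:4][S-:9]`. C3 is joined to N4 by a triple bond, N4 is joined to S9, and the drawing puts a formal positive charge on N4 and a formal negative charge on S9. C3 also carries a methylene group, which in turn bears a methyl ester group. The partner, `C[C:1]#[C:2]C=O`, has a triple bond between C1 and C2; C1 bears a methyl group and C2 an aldehyde group.

The two molecules react as `COC(=O)C[C:3]#[N+:4][S-:9].C[C:1]#[C:2]C=O>>COC(=O)C[c:3]1[n:4][s:9][c:2](C=O)[c:1]1C`. As drawn, from left to right, this step is a 1,3-dipolar cycloaddition of a nitrile sulfide to an alkyne.

What must change on the way? The drawn product holds a five-membered ring of C3, N4, S9, C2 and C1, so two new bonds are needed, C3-C1 and S9-C2. The methyl group stays on C1, the aldehyde group on C2, and the methylene group with its ester on C3.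

How high is the pass between the two sides, and how much energy separates them? The saddle point and the minima on both sides were optimised at B3LYP-D3(BJ)/def2-SVP, and each further level here is a single point on those geometries. Barriers are counted from the separated molecules; unless something else is named they are given in electronic energy, in the gas phase, at B3LYP-D3(BJ)/def2-SVP. The pair has to pass a 4.4 kcal/mol barrier in electronic energy above the separated molecules at B3LYP-D3(BJ)/def2-SVP in the gas phase. For the whole step the calculation finds a reaction energy of -84.8 kcal/mol in electronic energy between the separate, relaxed molecules of the two sides at B3LYP-D3(BJ)/def2-SVP in the gas phase.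

How far do these two numbers differ from level to level? The dispersion term is the place to start. At B3LYP-D3(BJ)/def2-SVP, in electronic energy, the D3(BJ) dispersion term lowers the barrier, counted from the separated molecules, by 8.3 kcal/mol. With that term left out, the same structures carry a 12.7 kcal/mol barrier in electronic energy above the separated molecules at B3LYP/def2-SVP//B3LYP-D3(BJ)/def2-SVP in the gas phase. The step then has a reaction energy of -75.3 kcal/mol in electronic energy between the separate, relaxed molecules of the two sides at B3LYP/def2-SVP//B3LYP-D3(BJ)/def2-SVP in the gas phase.

What does M06-2X/def2-TZVP make of these structures? Its single points come to an 11.2 kcal/mol barrier in electronic energy above the separated molecules at M06-2X/def2-TZVP//B3LYP-D3(BJ)/def2-SVP in the gas phase. Going from B3LYP-D3(BJ)/def2-SVP to M06-2X/def2-TZVP//B3LYP-D3(BJ)/def2-SVP, in electronic energy in the gas phase, raises the barrier, counted from the separated molecules, by 6.8 kcal/mol. For the step as a whole there is a reaction energy of -82.8 kcal/mol in electronic energy between the separate, relaxed molecules of the two sides at M06-2X/def2-TZVP//B3LYP-D3(BJ)/def2-SVP in the gas phase.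

Two levels remain. What stands at the first of them? The pair meets a 9.2 kcal/mol barrier in electronic energy above the separated molecules at ωB97X-D/def2-SVP//B3LYP-D3(BJ)/def2-SVP in the gas phase. Going from B3LYP-D3(BJ)/def2-SVP to ωB97X-D/def2-SVP//B3LYP-D3(BJ)/def2-SVP, in electronic energy in the gas phase, raises the barrier, counted from the separated molecules, by 4.9 kcal/mol. The two sides of the step are separated by a reaction energy of -89.8 kcal/mol in electronic energy between the separate, relaxed molecules of the two sides at ωB97X-D/def2-SVP//B3LYP-D3(BJ)/def2-SVP in the gas phase.

And at the other one? Here the calculation arrives at an 11.8 kcal/mol barrier in electronic energy above the separated molecules at ωB97X-D/6-311+G(d,p)//B3LYP-D3(BJ)/def2-SVP in the gas phase. Going from B3LYP-D3(BJ)/def2-SVP to ωB97X-D/6-311+G(d,p)//B3LYP-D3(BJ)/def2-SVP, in electronic energy in the gas phase, raises the barrier, counted from the separated molecules, by 7.4 kcal/mol. The last figure for the step is a reaction energy of -85.2 kcal/mol in electronic energy between the separate, relaxed molecules of the two sides at ωB97X-D/6-311+G(d,p)//B3LYP-D3(BJ)/def2-SVP in the gas phase.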